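The groups at the reacting atoms come straight off the drawing: `O=c1o[cH:1][cH:5][cH:6][c:8]1C(F)(F)F.C1CC1[C:9]#[CH:3]>>O=C1O[C@H:1]2[CH:5]=[CH:6][C@:8]1(C(F)(F)F)[CH:3]=[C:9]2C1CC1`. The step drawn here, read from left to right, is a Diels-Alder reaction of a 2-pyrone with an alkyne.

One molecule is a six-membered lactone ring, made up of the carbonyl carbon, the ring oxygen, C1, C5, C6 and C8. C8 carries the trifluoromethyl group and is bonded to the carbonyl carbon and to C6. C1 carries one hydrogen and is bonded to the ring oxygen and to C5. C5 and C6 each carry one hydrogen and link C1 to C8. The other molecule is an alkyne with two different ends: C9 bears the cyclopropyl group, and C3 bears a hydrogen.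

Two bonds form. C8-C3 joins the carbon bearing the trifluoromethyl group to the alkyne carbon bearing the hydrogen, and C1-C9 joins the carbon bearing the ring oxygen to the alkyne carbon bearing the cyclopropyl group. C5-C1 and C8-C6 drop to single bonds, and C6-C5 rises to a double bond. The triple bond C3-C9 becomes a double bond.

In the product, C8 has four carbon neighbours: the trifluoromethyl carbon, the carbonyl carbon, C6 and C3. C1 has the ring oxygen, a hydrogen, C5 and C9 as its neighbours. A new six-membered carbon ring runs through C1, C5, C6, C8, C3 and C9, and the ring oxygen and the carbonyl carbon form a two-atom bridge between C1 and C8. Both of these bridgehead carbons are stereocentres in the drawn product.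

One level serves throughout, B3LYP-D3(BJ)/def2-SVP, and the energies are electronic; every barrier is taken from the separated molecules; every structure stays as optimised in the gas phase; a solvent model changes the energy alone. For this step a barrier of 18.2 kcal/mol in the gas phase stands beside one of 19.4 kcal/mol in a conductor-like polarizable continuum model of toluene: the change of medium shifts the barrier by +1.2 kcal/mol. Taking the 389 counted steps of the class together, the same change of medium shifts the barrier by +0.7 kcal/mol in the median, and by +0.3 kcal/mol to +1.2 kcal/mol in eight of ten; this step, itself counted, lies at the upper edge of that span. For a further step that belongs to this class, add 0.7 kcal/mol to the value in the gas phase, and the result estimates that step's barrier in the conductor-like model of toluene, the margin being 0.5 kcal/mol (so far does the span reach from its median); the margin is as wide as the shift scatters in the class and says nothing of a model's accuracy; more than half of the median shift is margin here (0.5 kcal/mol of 0.7 kcal/mol): the direction carries to a further step, the size much less so. Taking this step as the case, 18.2 kcal/mol plus 0.7 kcal/mol is 18.9 kcal/mol; in the conductor-like model of toluene the calculation finds 19.4 kcal/mol; the two lie 0.5 kcal/mol apart, inside the margin; the barrier in the gas phase, left as it is, lies 1.2 kcal/mol from the value computed in the conductor-like model of toluene.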